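`C[C:8](C)=[N:7]C#N.[CH4:9]`

Begin with the ring of four atoms at the saddle point, C8, N7, H9 and C9, and look at the reaction that contains them: `C[C:8](C)=[N:7]C#N.[CH4:9]>>C[C:8](C)([NH:7]C#N)[CH3:9]`. A carbon-carbon bond forms, a hydrogen-nitrogen bond forms, a carbon-hydrogen bond breaks and a carbon-nitrogen double bond becomes a single bond: this pattern the step shares with the other members of its class, steps that start from two molecules, all from a public data set, all recomputed at one level. Of a structure only the changing bonds, and which of them have an atom in common, decide on membership; 10 non-hydrogen atoms is the largest member's size.

Now read the drawing with me. What are the two molecules? One is an imine: C8 carries two methyl groups and a double bond to N7, and N7 carries a cyano group. Neither C8 nor N7 bears a hydrogen here. The other molecule is methane, and you need only two of its atoms: C9, its carbon, and H9, one of the four hydrogens on C9. Which bonds change, and between which atoms? C9-H9 breaks. C8-C9 forms, a new bond between the imine carbon and the methane carbon. N7-H9 forms, a new bond between the imine nitrogen and that hydrogen. C8-N7 drops to a single bond. And what is new in the product? C8 now bears three methyl groups and N7, with C9 as the carbon of one of those methyl groups, and N7 bears the former H9 and the cyano group.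

One level throughout, B3LYP-D3(BJ)/def2-SVP, gas phase, geometries and harmonic frequencies included; in this class two molecules meet at the saddle point; each barrier is taken from the separated molecules. The energy that vibrations keep at absolute zero, the zero-point energy, differs between starting point and saddle point: that difference is added to the electronic barrier. The electronic barrier of this step, 76.8 kcal/mol, becomes 76.3 kcal/mol with zero-point energy: the correction amounts to -0.5 kcal/mol. 75 steps counted for the class: a median correction of -1.8 kcal/mol, four in five between -2.5 kcal/mol and -0.5 kcal/mol; this step's correction lies at the upper end of that range. Taking 1.8 kcal/mol off the electronic barrier of each of these steps gave the one with zero-point energy to within 1.3 kcal/mol in at least four cases in five: the margin to keep. Tried on this step: 76.8 kcal/mol with 1.8 kcal/mol taken off comes to 75.0 kcal/mol; the calculation gives 76.3 kcal/mol: 1.3 kcal/mol off, inside the margin.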